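Could you take me through this reaction of a tetrazole, from the drawing onward?

Gladly, and we begin with the drawing itself: `Brc1ccc(-[n:7]2[n:8][n:6][c:9](-c3ccccc3)[n:1]2)cc1>>Brc1ccc([N-:7][N+:1]#[C:9]c2ccccc2)cc1.[N:8]#[N:6]`. On the left stands a five-membered ring of four nitrogens and one carbon. A para-bromophenyl group sits on N7, and a phenyl group sits on C9. N1, N8 and N6 carry no group of their own. N1 is bonded to both N7 and C9, while N8 is bonded to N7, N6 is bonded to C9, and N8 and N6 are bonded to each other.

As drawn, from left to right, this step is a loss of dinitrogen from a 2,5-disubstituted tetrazole to a nitrile imine.

Now compare the right side with the left. N7, N1 and C9 stay joined as an open chain with the two aryl groups at its ends; N7 bears a formal minus charge, N1 bears a formal plus charge, and C9-N1 is drawn as a triple bond. N8 and N6 stand apart as a molecule of their own, and N8-N6 is drawn as a triple bond there. So two bonds must break, C9-N6 and N7-N8, and those are the two to watch. Let us walk from the reactant end of the path to the product end and put each question as we reach it.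

For the numbers on the way, unless something else is named, an energy here is an electronic energy at B3LYP-D3(BJ)/def2-SVP in the gas phase, and a barrier is counted from the minimum at the reactant end of the path. Likewise, the charges are IAO charges and the bond orders are of Wiberg's kind, in the IAO basis.

Look at C9-N6 and N7-N8 in the ring. At 2% of the stretch of the path in which the bonds change the electronic energy at B3LYP-D3(BJ)/def2-SVP in the gas phase is 11.1 kcal/mol above the minimum at the reactant end of the path, with C9-N6 at 1.38 Å (bond order 1.26), N7-N8 at 1.45 Å (1.14).

Do these two bonds change together or one after the other? Along the path N7-N8 changes before C9-N6.

At which point of the stretch is each of them midway through its change? N7-N8 reaches half of its change at 28% of the stretch of the path in which the bonds change, and C9-N6 reaches half of its change at 54% of that stretch.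

Now return to the same two bonds, C9-N6 and N7-N8. At 49% of the stretch of the path in which the bonds change the electronic energy at B3LYP-D3(BJ)/def2-SVP in the gas phase is 35.5 kcal/mol above the minimum at the reactant end of the path, with C9-N6 at 1.60 Å (bond order 0.79), N7-N8 at 2.15 Å (0.39).

The point at 49% of that stretch is not the path's end: its energy stands 18.0 kcal/mol above the minimum at the product end of the path. The step as a whole carries a 17.5 kcal/mol reaction energy in electronic energy between the minima at the two ends of the path at B3LYP-D3(BJ)/def2-SVP in the gas phase.

Where does the transition state lie? The transition state lies at 59% of the stretch of the path in which the bonds change. Judged by how far the bond changes have come, the transition state is late. Seen as a whole, the path runs in one stage.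

How high does the transition state stand? The calculation gives a barrier of 38.0 kcal/mol in electronic energy above the minimum at the reactant end of the path at B3LYP-D3(BJ)/def2-SVP in the gas phase, and beside it stands a barrier of 46.4 kcal/mol in electronic energy above the minimum at the reactant end of the path at ωB97M-V/def2-TZVP//B3LYP-D3(BJ)/def2-SVP in the gas phase.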